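`CS(=O)(=O)[N:6]=[N+:3]=[N-:1].c1cc([C:8]#[CH:4])ccn1`

N6-C8 and N1-C4: these are the two bonds to look for as you read this reaction, `CS(=O)(=O)[N:6]=[N+:3]=[N-:1].c1cc([C:8]#[CH:4])ccn1>>CS(=O)(=O)[n:6]1[n:3][n:1][cH:4][c:8]1-c1ccncc1`. The step drawn here, read from left to right, is a 1,3-dipolar cycloaddition of an azide to an alkyne.

What do you have on the left? The azide `CS(=O)(=O)[N:6]=[N+:3]=[N-:1]` is a chain of three nitrogens on a methanesulfonyl group: the sulfur carries a methyl group and two oxygens, and its remaining bond goes to N6. From N6 you reach N3, which bears the formal plus charge, and then N1, the end of the chain, which bears the formal minus charge. The alkyne `[CH:4]#[C:8]c1ccncc1` is a pyridine ring with an ethynyl group on the carbon opposite the ring nitrogen. Which alkyne carbon is which? C8 is joined to the pyridine ring, and C4 is the terminal carbon, with its hydrogen.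

Now, which end of the azide meets which end of the alkyne? As drawn, N6, the nitrogen that carries the sulfonyl group, bonds to C8, and N1 bonds to C4. Those two new bonds close the product `CS(=O)(=O)[n:6]1[n:3][n:1][cH:4][c:8]1-c1ccncc1`, a five-membered triazole ring. Where do the groups stand in it? The methanesulfonyl group is on N6, the pyridine ring is on the neighbouring C8, and the hydrogen is on C4. Does anything have to break? The triple bond C8-C4 becomes a ring bond, N6-N3 and N3-N1 become ring bonds as well, and no atom leaves either molecule.

Nothing was optimised in a solvent model: the gas-phase geometries are kept, and the energy in such a model is computed on them as they are; every barrier is taken from the separated molecules; all barriers rest on electronic energies from B3LYP-D3(BJ)/def2-SVP. For this step a barrier of 12.7 kcal/mol in the gas phase stands beside one of 14.4 kcal/mol in a conductor-like polarizable continuum model of toluene: the change of medium shifts the barrier by +1.7 kcal/mol. Looking at all 486 counted steps of this class, eight of ten shifts lie from +0.6 kcal/mol to +1.7 kcal/mol, around a median of +1.1 kcal/mol; this step is one of the counted; it lies at the upper edge of that span. For a further step that belongs to this class, the estimate of the barrier in the conductor-like model of toluene is the value in the gas phase plus 1.1 kcal/mol; that estimate has a margin of 0.6 kcal/mol, the span's greatest distance from the median; that margin is on the change of medium alone; more than half of the median shift is margin here (0.6 kcal/mol of 1.1 kcal/mol): the direction carries to a further step, the size much less so. With this step's own numbers the rule reads 12.7 kcal/mol plus 1.1 kcal/mol, or 13.8 kcal/mol; the barrier computed in the conductor-like model of toluene is 14.4 kcal/mol, so that 0.6 kcal/mol lies between the two, inside the margin; with nothing added the gap would be 1.7 kcal/mol. On the same geometries the more reliable ωB97M-V/def2-TZVP gives this step a gas-phase barrier of 20.3 kcal/mol.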